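`CCC[C:7]1=[CH:1][CH2:2][C:9](=O)[O:5][CH2:3]1`

C7 carries a propyl group and no hydrogen, and a double bond joins it to C1, which bears one hydrogen. C1 is bonded to C2, a methylene carbon, and C2 is bonded to C9, the carbonyl carbon of an ester group. The ring oxygen of that ester, O5, links C9 to C3, a second methylene carbon, and C3 is bonded to C7. The reactant `CCC[C:7]1=[CH:1][CH2:2][C:9](=O)[O:5][CH2:3]1` is therefore a six-membered ring of five carbons and one oxygen. Apart from the carbonyl oxygen, the propyl group is the one substituent on this ring, and hydrogens fill the remaining valences. The propyl-bearing carbon C7 thus stands next to both C1 and C3, and C3 is the carbon attached to the ester oxygen.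

In this step, C2-C9 and C3-O5 break, and the ring comes apart into two molecules. Within the carbon fragment, C2-C1 rises to a double bond, C7-C3 rises to a double bond, and C1-C7 drops to a single bond. Within the other fragment, O5-C9 rises to a double bond, so C9 ends up doubly bonded to both of its oxygens. Every ring atom takes part in these changes. The four carbons C2, C1, C7 and C3 stay connected in that order and make up the chain of the diene `[CH2:2]=[CH:1][C:7](=[CH2:3])CCC`. C2 and C3 are its two methylene ends, each with its two hydrogens, while C1 keeps its one hydrogen at an inner position. The propyl group stays on C7, the other inner position of the diene. The whole ester unit, C9 with its two oxygens, leaves as carbon dioxide, `O=C=O`.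

A card of this reaction's class is counted over 34 reactions that we have computed ourselves, each with a path that joins its two ends; each is, as drawn, a retro-hetero-Diels-Alder loss of carbon dioxide from a 3,6-dihydro-2-pyranone to a diene; all of them start from a 3,6-dihydro-2-pyranone with a group at position 5. A barrier counts from the minimum at the reactant end of the path; all energies are electronic, at ωB97M-V/def2-TZVP//B3LYP-D3(BJ)/def2-SVP in the gas phase. The card's median barrier is 46.3 kcal/mol, and eight of ten of its barriers lie between 44.6 kcal/mol and 47.2 kcal/mol. The card's test on itself: each member is left out in turn and given the median of the others; the mean absolute error is 0.8 kcal/mol, and 85% of the estimates lie within two kcal/mol. The card's estimate for this reaction, made without it, comes to 46.3 kcal/mol. Computed for this reaction itself, the barrier is 45.6 kcal/mol. Among the card's barriers this one lies inside the span that holds eight of ten. The estimate is 0.7 kcal/mol too high; this miss is about as large as the card's mean error, 0.8 kcal/mol. At the saddle point, for C2-C9 the card's middle eight tenths run from 1.77 Å to 1.82 Å, the card's estimate is 1.79 Å, the calculated length 1.78 Å; for C3-O5 the card's middle eight tenths run from 2.13 Å to 2.18 Å, the card's estimate is 2.16 Å, the calculated length 2.18 Å. The saddle point is central, judged by how far the bond changes have come.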